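Let's start with what the forecaster had in hand: the structures, the bonds that change, the level and the medium. The numbers of the calculation stayed hidden from it, and you should read the case from that same seat.

The step as drawn runs `N#C[C:6]1=[C:1](F)[C@@H:9]2O[C@H:4]1[CH:7]=[CH:2]2>>N#C[C:6]#[C:1]F.o1[cH:9][cH:2][cH:7][cH:4]1`. The step drawn here, read from left to right, is a retro-Diels-Alder loss of an alkyne from a 7-oxanorbornadiene to a furan.

Read the left side first. C4 and C9 are the two bridgeheads, joined to each other through the ring oxygen. C4 is bonded to C6, which carries the cyano group. C9 is bonded to C1, which carries the fluorine. C7 and C2 are the two carbons of the other ring double bond. Two bonds must break, C9-C1 and C4-C6. On the right stand the alkyne, with its triple bond C6-C1, and the furan ring.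

What can a forecaster make of this? The forecaster reasoned that the bridged frame would destabilize the reactant and that regaining the furan would help the cleavage. Then the forecaster argued that an alkyne with both a cyano group and a fluorine would be a strong dienophile. The reverse addition should then be easy, and the forward cleavage should still have a real barrier. The forecaster judged the height of the barrier from these two factors.

And the lengths? The forecaster reasoned that the cyano group on C6 could delocalize developing radical or anionic character at that carbon. C4-C6 should then be the more advanced break and the longer bond, and C9-C1 should be the less advanced one. The forecaster assumed the usual length of a partly broken sigma bond and picked a value for each bond.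

What about the look of the transition state? The forecaster thought the reaction would release energy and still have a real barrier. It reasoned that the transition state should sit midway between reactant and products.

Now to the calculation. How high is the climb? Unless something else is named, an energy here is an electronic energy at ωB97M-V/def2-TZVP on geometries from B3LYP-D3(BJ)/def2-SVP in the gas phase and a barrier is counted from the minimum at the reactant end of the path. One set of structures, the saddle point and the minima on both sides as optimised at B3LYP-D3(BJ)/def2-SVP, gives a barrier in electronic energy above the minimum at the reactant end of the path in the gas phase of 35.7 kcal/mol at B3LYP-D3(BJ)/def2-SVP, 42.1 kcal/mol at M06-2X/6-311+G(d,p), 41.7 kcal/mol at PBE0-D3(BJ)/def2-TZVP, 44.5 kcal/mol at ωB97X-D/6-311+G(d,p) and 46.9 kcal/mol at ωB97M-V/def2-TZVP. The blind forecast of 27.0 kcal/mol for the barrier in electronic energy above the minimum at the reactant end of the path at ωB97M-V/def2-TZVP//B3LYP-D3(BJ)/def2-SVP in the gas phase was 19.9 kcal/mol too low. For the whole step, the calculation has a 26.9 kcal/mol reaction energy at ωB97M-V/def2-TZVP//B3LYP-D3(BJ)/def2-SVP in the gas phase, in electronic energy, between the minima at the two ends of the path. The forecaster's guess that the reaction would release energy does not hold at this level: the step is uphill in electronic energy.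

What does the saddle point look like? It has a single imaginary frequency of 307i cm-1, and the path runs in one stage. Of the stretching of the two breaking bonds in the imaginary mode, C9-C1 makes up 90%.

Take the bond at the fluorine end. The optimised structures have a C9-C1 distance of 1.54 Å at the reactant end of the path and a C9-C1 distance of 1.83 Å at the transition state. The forecast of 2.10 Å for C9-C1 was 0.27 Å too long.

Turn to the cyano end, where the computed structures have a C4-C6 distance of 1.57 Å at the reactant end of the path and a C4-C6 distance of 2.88 Å at the transition state. For this bond, the forecast of 2.22 Å for C4-C6 was 0.66 Å too short.

How far have the bonds come at that point? The bond orders are of Wiberg's kind, in the IAO basis and the charges are IAO charges, at B3LYP-D3(BJ)/def2-SVP. The two breaking bonds show a C9-C1 bond order of 0.54 at the transition state and a C4-C6 bond order of 0.14. In the ring that becomes the furan, the saddle point has a C9-C2 bond order of 1.24, a C7-C4 bond order of 1.43 and a C2-C7 bond order of 1.46. The alkyne bond stands at a C6-C1 bond order of 2.16. C9-C1 has made 44% of its change in bond order, and C4-C6 has made 85% of its change in bond order. On average the two breaking bonds stand at 64% of their change in bond order. The blind forecast that the transition state would be central does not hold: this is a late transition state.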